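`C[NH:1][C@H:6]1[CH2:2][C@H:10]([N:7]([C:5](OCc2ccccc2)=[O:8])[CH2:9][CH2:3]1)[C@@H:4]1OC(c2ccccc2)(c2ccccc2)OC1`

The ring C3-C9-N7-C10-C2-C6 is the part that moves in `C[NH:1][C@H:6]1[CH2:2][C@H:10]([N:7]([C:5](OCc2ccccc2)=[O:8])[CH2:9][CH2:3]1)[C@@H:4]1OC(c2ccccc2)(c2ccccc2)OC1`. The step is a piperidine ring passing out of its chair. Start and end share one drawing, with every bond kept, and the whole event lies in the shape of this ring. Its members C2, C3 and C9 are methylene carbons, with C2 between the substituted carbons C10 and C6. C10, bonded to N7, carries C4, a ring carbon of a dioxolane whose acetal carbon bears a pair of phenyl groups. C6 carries N1, the nitrogen of a methylamino group. N7 also holds C5, the carbonyl carbon of a benzyl carbamate, with O8 as its carbonyl oxygen. The neural network potential OrbMol v2 produced both energies and geometries. The drawing fixes the configuration at C10 and C6, yet it leaves the ring's conformation open. How do C4 and N1 stand on the ring, and is this chair the lower of the two? In the chair, C4 on C10 is axial and N1 on C6 is axial. Whether this chair is the lower of the two was not computed. Into what shape does the ring then pass? The ring begins as a chair and finishes as a twist-boat. How far is the ring puckered along the way, and what do N7 and its carbamate do? At the top of the barrier the ring's puckering amplitude comes to 0.49 Å; it is 0.53 Å in the chair and 0.71 Å in the twist-boat. The sum of the three bond angles at N7 is about 355° in the chair, 360° at the top of the barrier and about 355° in the twist-boat. The twist about N7-C5 (zero when flat) is about 0° at the top of the barrier. The potential imitates ωB97M-V/def2-TZVPD. What does this passage cost? Energies are gas-phase electronic energy, counted from the first minimum. The ring crosses a 9.9 kcal/mol barrier. The path started from one starting conformer. The step ends 3.9 kcal/mol above its start. That leaves 6.0 kcal/mol for the reverse step. Other ways out of this chair, and the other chair, were not computed.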